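As drawn in `c12c(cccc1[C@H]1O[CH:3]CCC1)cccc2.[CH:1](C(OC)=O)=[CH2:6]>>[C@H]1(CCC[C@@H:3]([CH2:6][CH:1]C(=O)OC)O1)c1c2c(ccc1)cccc2`, the ring carbon C3 of the substrate `c12ccccc1c([C@H]1O[CH:3]CCC1)ccc2` is bonded to the ring oxygen, and the carbon on the other side of that oxygen carries the naphthyl group. In the methyl acrylate `O=C([CH:1]=[CH2:6])OC`, C1 bears the ester group and C6 is the unsubstituted methylene end. One new bond forms, C3-C6, and C6-C1 turns into a single bond.

What happens here is an addition of a carbon radical to an alkene that bears an acceptor group.

The forecaster reasoned that the lone pair of the ring oxygen would make the radical strongly nucleophilic. It expected a good polar match with the acrylate, and it expected charge to flow from the radical into the alkene. The forecaster argued that this match and the exothermicity should give an early transition state and shrink the intrinsic barrier. It judged that the naphthyl group should hinder little, being remote from the forming bond. The forecaster expected dispersion to bind the two partners, and it reasoned that the contact between the acrylate and the naphthalene ring would be partly lost at the transition state, which should add to the barrier. It reasoned that an early transition state should have a long forming bond, and it thought that polar stabilisation and exothermicity should stretch that bond slightly further.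

At the saddle point the computed structure shows C3-C6 of length 2.33 Å in the transition structure. The guess of 2.33 Å for C3-C6 came out right to the printed digit. The alkene bond appears with C6-C1 at 1.33 Å at the reactant end and C6-C1 measuring 1.35 Å in the transition state. The product side shows C3-C6 of length 1.55 Å at the end of the path and C6-C1 measuring 1.48 Å at the path's product end.

A word on the energies: counting starts at the complex of both partners, in gas-phase electronic energy. The origin of both energies and geometries is OrbMol v2, which is a neural network potential. For this step the calculation arrives at a barrier of 2.0 kcal/mol. The blind forecast of 6.5 kcal/mol for the barrier was 4.5 kcal/mol too high. On the energy balance of the step, the computed profile holds a reaction energy of -23.9 kcal/mol from one end of the path to the other. One arrangement and conformer of the partners was followed, and a lower one may exist. The potential stands in for ωB97M-V in def2-TZVPD.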